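`C[N-:3][N+:8]#[C:6]c1ccc(F)cc1.C=[C:5]=[CH2:2]`

Which bonds between C6, C2, N3 and C5 have to be made, and which broken, in `C[N-:3][N+:8]#[C:6]c1ccc(F)cc1.C=[C:5]=[CH2:2]>>C=[C:5]1[N:3](C)[N:8]=[C:6](c2ccc(F)cc2)[CH2:2]1`?

As drawn, from left to right, this step is a 1,3-dipolar cycloaddition of a nitrile imine to an alkene.

What are the molecules on the two sides? On the left stands `C[N-:3][N+:8]#[C:6]c1ccc(F)cc1`, the nitrile imine, a chain of N3, N8 and C6, beside `C=[C:5]=[CH2:2]`, allene, three carbons in a row joined by two double bonds. On the right stands one molecule, `C=[C:5]1[CH2:2][C:6](c2ccc(F)cc2)=[N:8][N:3]1C`, with a five-membered ring made of C5, N3, N8, C6 and C2.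

Which bonds are new, and which are gone? C6-C2 forms and N3-C5 forms. No pair of bonded atoms comes apart completely. C2-C5 drops to a single bond, and C6-N8, drawn as a triple bond on the left, is drawn as a double bond on the right.

What sits at the reacting atoms? N3 carries a methyl group and a formal negative charge on the left, and N8 carries a formal positive charge; the product has no formal charges. C6 bears a phenyl ring with fluorine in the para position. C2 is a methylene end of allene and is a ring methylene in the product. C5 is the central carbon of allene, and its double bond to the other methylene end stands outside the new ring.

Each reaction energy is taken between the separate, relaxed molecules of the two sides; the two levels differ in how the energy is computed, not in the structures: the geometries are those of B3LYP-D3(BJ)/def2-SVP; all energies are electronic energies in the gas phase.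

At M06-2X/def2-TZVP this step's reaction energy is -85.0 kcal/mol; at ωB97M-V/def2-TZVP it is -87.8 kcal/mol; the shift is -2.8 kcal/mol.

Within the class, over 323 counted steps, the median shift is -3.4 kcal/mol and eight of ten fall between -4.1 kcal/mol and -2.9 kcal/mol; among those counted, this step lies over that span.

For a further step in this class, take 3.4 kcal/mol off the value at M06-2X/def2-TZVP, and the result estimates that step's reaction energy at ωB97M-V/def2-TZVP, usually to within 0.7 kcal/mol, that span's farthest reach from its median; it is the shift's spread that the margin measures: how near either level comes to the true value is another matter.

This step by the rule: -85.0 kcal/mol less 3.4 kcal/mol comes to -88.4 kcal/mol; at ωB97M-V/def2-TZVP the calculation gives -87.8 kcal/mol; the two values lie 0.6 kcal/mol apart, inside the margin; since the margin is the span's longer side, a step beyond the end nearer the median can still lie inside it.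

How often such an estimate holds was counted on some computed cases of the class; for further cases it may hold less often.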